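`CC(=O)O/[CH:8]=[CH:3]/[CH2:9][SiH:7](C)C`

Start at the acetoxy end. C8 carries the acetoxy group, bonded through the ester's single-bonded oxygen, and one hydrogen; it is one of the two alkene carbons. The other alkene carbon, C3, carries one hydrogen and the methylene carbon C9. On C9 sits the silicon, Si7, which holds two methyl groups and one hydrogen. The chain therefore reads acetoxy group, C8, C3, C9, silicon, and the acetoxy oxygen and C9 stand trans across the alkene as drawn. The reactant is `CC(=O)O/C=C/C[SiH](C)C`, or with the reacting atoms labelled, `CC(=O)O/[CH:8]=[CH:3]/[CH2:9][SiH:7](C)C`. It has no stereocentre.

The whole change, with labels: `CC(=O)O/[CH:8]=[CH:3]/[CH2:9][SiH:7](C)C>>CC(=O)O[C@H:8]([CH:3]=[CH2:9])[SiH:7](C)C`. Silicon is the atom that moves, from one end of the three-carbon unit C9, C3, C8 to the other: Si7-C8 forms and Si7-C9 breaks. In the same step, C3-C9 rises to a double bond and C3-C8 drops to a single bond. The acetoxy group, the two methyl groups and the hydrogen on silicon stay bonded as they were.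

The product is `[CH2:9]=[CH:3][C@@H:8](OC(C)=O)[SiH:7](C)C`. Here C8 holds four different groups: the acetoxy oxygen, its hydrogen, the silicon and a vinyl group made up of C3 and C9. C8 is now a stereocentre, drawn as one configuration. The acetoxy group and the dimethylsilyl group, with its hydrogen still on silicon, share that carbon. C3 carries one hydrogen, and C9 is now a terminal methylene end.

For this reaction's class there is a card, counted over 33 reactions that we computed ourselves; as drawn, each is a 1,3-silyl shift of an allylsilane, and each has a path that joins its two ends; all of them start from an (E)- or (Z)-3-substituted allylsilane with three hydrogens on silicon, an (E)-3-substituted allyldimethylsilane, or an (E)-crotylsilane with two hydrogens and an aryl or tert-butyl group on silicon; this reaction, of which the same holds, is not among them. At ωB97M-V/def2-TZVP//B3LYP-D3(BJ)/def2-SVP in the gas phase, all energies are electronic; a barrier counts from the minimum at the reactant end of the path. From 45.4 kcal/mol to 49.9 kcal/mol run the middle eight tenths of the card's barriers; their median, 47.1 kcal/mol, is what the card estimates for this reaction. As an estimate for a member left out, the median of the others has a mean absolute error of 1.8 kcal/mol; for 76% of the members it lies within two kcal/mol. For this reaction the calculation gives a barrier of 50.5 kcal/mol. That lies over the upper end of the span of the card's middle eight tenths. The estimate missed by 3.4 kcal/mol, too low; that is larger than the card's mean error of 1.8 kcal/mol. At the saddle point, Si7-C8 measures 2.29 Å to 2.40 Å in eight of ten of the card's reactions; the estimate, their median, is 2.36 Å, the calculated length 2.36 Å, 0.00 Å apart; Si7-C9 measures 2.33 Å to 2.49 Å in eight of ten of the card's reactions; the estimate, their median, is 2.37 Å, the calculated length 2.35 Å, 0.02 Å apart. As judged by how far its bonds have changed, the saddle point is central.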